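`C/[N:5]=[C:1](\c1ccc(Cl)cc1)[O:3][c:8]1ccccc1`

I start with the left side. N5 carries a methyl group and is double-bonded to C1. C1 also carries a chlorophenyl ring and O3. O3 is bonded to C8, a carbon of a phenyl ring. Now I write down the whole step: `C/[N:5]=[C:1](\c1ccc(Cl)cc1)[O:3][c:8]1ccccc1>>C[N:5]([C:1](c1ccc(Cl)cc1)=[O:3])[c:8]1ccccc1`.

On the right, N5 holds the methyl group, C1 and C8. O3 stands on C1 as a carbonyl oxygen. So the phenyl ring has moved from oxygen to nitrogen. C8-N5 forms. C8-O3 breaks. O3-C1 rises to a double bond. C1-N5 drops to a single bond. As drawn, from left to right, this step is a Chapman rearrangement.

That settles the bonds. It leaves me with energies. How high is the saddle point of this step? How much does that number differ from level to level? I fix the frame now: the level is B3LYP-D3(BJ)/def2-SVP in the gas phase and the energies are given in electronic energy, unless something else is named; a barrier is counted from the reactant at its lowest located minimum. The saddle point and the minima on both sides were optimised at B3LYP-D3(BJ)/def2-SVP. Every other level is a single point on those geometries.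

I begin with the geometry's own level. The calculation has a barrier of 39.6 kcal/mol in electronic energy above the reactant at its lowest located minimum at B3LYP-D3(BJ)/def2-SVP in the gas phase.

Next I take the second level. This single point gives a barrier of 38.0 kcal/mol in electronic energy above the reactant at its lowest located minimum at PBE0-D3(BJ)/def2-TZVP//B3LYP-D3(BJ)/def2-SVP in the gas phase.

The third level remains. Here the same saddle point comes out with a barrier of 40.7 kcal/mol in electronic energy above the reactant at its lowest located minimum at ωB97X-D/def2-TZVP//B3LYP-D3(BJ)/def2-SVP in the gas phase.

Now I turn to the two ends of the step. What separates the reactant from the product at each level? I keep the same sequence. The geometry's own level yields a reaction energy in electronic energy between the separate, relaxed molecules of the two sides at B3LYP-D3(BJ)/def2-SVP in the gas phase that comes to -22.4 kcal/mol. The second level yields a reaction energy in electronic energy between the separate, relaxed molecules of the two sides at PBE0-D3(BJ)/def2-TZVP//B3LYP-D3(BJ)/def2-SVP in the gas phase that comes to -21.6 kcal/mol. The third level yields a reaction energy in electronic energy between the separate, relaxed molecules of the two sides at ωB97X-D/def2-TZVP//B3LYP-D3(BJ)/def2-SVP in the gas phase that comes to -21.4 kcal/mol.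

One question is left. How far does each barrier lie from the one at the geometry's own level? I take the levels in the same sequence again. In electronic energy in the gas phase, the change from B3LYP-D3(BJ)/def2-SVP to PBE0-D3(BJ)/def2-TZVP//B3LYP-D3(BJ)/def2-SVP lowers the barrier, counted from the reactant at its lowest located minimum, by 1.6 kcal/mol. In electronic energy in the gas phase, the change from B3LYP-D3(BJ)/def2-SVP to ωB97X-D/def2-TZVP//B3LYP-D3(BJ)/def2-SVP raises the barrier, counted from the reactant at its lowest located minimum, by 1.1 kcal/mol.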